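`O=[N+]([O-])c1ccc([N:8]=[N+:3]=[N-:6])cc1.NC(=O)[CH:1]=[CH2:7]`

The azide chain on the left runs N8, N3, N6: N8 carries a benzene ring with a nitro group on the ring carbon opposite, N3 stands in the middle, and N6 is the free end. In the alkene, C1 carries the carboxamide group and C7 is a bare methylene end. The reaction as drawn is `O=[N+]([O-])c1ccc([N:8]=[N+:3]=[N-:6])cc1.NC(=O)[CH:1]=[CH2:7]>>NC(=O)[C@@H:1]1[N:8](c2ccc([N+](=O)[O-])cc2)[N:3]=[N:6][CH2:7]1`.

Which bonds have to change? N8-C1 forms and N6-C7 forms, so C1, with its carboxamide group, ends up bonded to N8, with its benzene ring, and the methylene end C7 ends up bonded to N6. N8-N3 drops to a single bond, and C1-C7 drops to a single bond. The product holds a ring of five atoms: N8, N3, N6, C7 and C1.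

As drawn, from left to right, this step is a 1,3-dipolar cycloaddition of an azide to an alkene.

Where do the structures of this step come from? The saddle point and the minima on both sides were optimised at B3LYP-D3(BJ)/def2-SVP in the gas phase. At the saddle point the reacting atoms form a ring of five atoms. Every other level here is a single point on those same structures.

How high is the barrier at the level of those structures? Unless something else is named, an energy here is an electronic energy at B3LYP-D3(BJ)/def2-SVP in the gas phase, and a barrier is counted from the separated molecules. For this step the calculation arrives at a barrier in electronic energy above the separated molecules at B3LYP-D3(BJ)/def2-SVP in the gas phase that comes to 10.6 kcal/mol.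

What do the single points give for the climb to the same saddle point? The first of them yields a barrier in electronic energy above the separated molecules at B3LYP/def2-SVP//B3LYP-D3(BJ)/def2-SVP in the gas phase that comes to 18.2 kcal/mol. A second one comes out with a barrier in electronic energy above the separated molecules at B3LYP-D3(BJ)/def2-TZVP//B3LYP-D3(BJ)/def2-SVP in the gas phase that comes to 14.8 kcal/mol. Next stands a barrier in electronic energy above the separated molecules at PBE0-D3(BJ)/def2-TZVP//B3LYP-D3(BJ)/def2-SVP in the gas phase that comes to 13.9 kcal/mol. The calculation also provides a barrier in electronic energy above the separated molecules at M06-2X/6-311+G(d,p)//B3LYP-D3(BJ)/def2-SVP in the gas phase that comes to 17.0 kcal/mol. The last single point brings a barrier in electronic energy above the separated molecules at ωB97M-V/def2-TZVP//B3LYP-D3(BJ)/def2-SVP in the gas phase that comes to 17.9 kcal/mol.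

And what separates the two ends of the step, the molecules on the left and the product on the right? The optimised structures themselves come with a reaction energy in electronic energy between the separate, relaxed molecules of the two sides at B3LYP-D3(BJ)/def2-SVP in the gas phase that comes to -29.6 kcal/mol. The first single point brings a reaction energy in electronic energy between the separate, relaxed molecules of the two sides at B3LYP/def2-SVP//B3LYP-D3(BJ)/def2-SVP in the gas phase that comes to -21.6 kcal/mol. The second has a reaction energy in electronic energy between the separate, relaxed molecules of the two sides at B3LYP-D3(BJ)/def2-TZVP//B3LYP-D3(BJ)/def2-SVP in the gas phase that comes to -22.9 kcal/mol. The third has a reaction energy in electronic energy between the separate, relaxed molecules of the two sides at PBE0-D3(BJ)/def2-TZVP//B3LYP-D3(BJ)/def2-SVP in the gas phase that comes to -32.5 kcal/mol. The fourth has a reaction energy in electronic energy between the separate, relaxed molecules of the two sides at M06-2X/6-311+G(d,p)//B3LYP-D3(BJ)/def2-SVP in the gas phase that comes to -32.7 kcal/mol. The fifth has a reaction energy in electronic energy between the separate, relaxed molecules of the two sides at ωB97M-V/def2-TZVP//B3LYP-D3(BJ)/def2-SVP in the gas phase that comes to -31.9 kcal/mol.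

How far, then, does each barrier lie from the one at the level of the optimised structures, and what does the dispersion term do there? At B3LYP-D3(BJ)/def2-SVP, in electronic energy, the D3(BJ) dispersion term lowers the barrier, counted from the separated molecules, by 7.7 kcal/mol. Next, set against B3LYP-D3(BJ)/def2-SVP, B3LYP-D3(BJ)/def2-TZVP//B3LYP-D3(BJ)/def2-SVP raises the barrier, counted from the separated molecules, by 4.2 kcal/mol, both in electronic energy in the gas phase. Then, set against B3LYP-D3(BJ)/def2-SVP, PBE0-D3(BJ)/def2-TZVP//B3LYP-D3(BJ)/def2-SVP raises the barrier, counted from the separated molecules, by 3.3 kcal/mol, both in electronic energy in the gas phase. After that, set against B3LYP-D3(BJ)/def2-SVP, M06-2X/6-311+G(d,p)//B3LYP-D3(BJ)/def2-SVP raises the barrier, counted from the separated molecules, by 6.5 kcal/mol, both in electronic energy in the gas phase. Finally, set against B3LYP-D3(BJ)/def2-SVP, ωB97M-V/def2-TZVP//B3LYP-D3(BJ)/def2-SVP raises the barrier, counted from the separated molecules, by 7.3 kcal/mol, both in electronic energy in the gas phase.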